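A: Two bonds change in `c1(cc(ccc1)OC)-c1nc2ccc[n:1]c2c(c1)-c1ccccc1.[CH3:6][Br:4]>>c1(-c2cc(-c3ccccc3)c3[n+:1]([CH3:6])cccc3n2)cc(OC)ccc1.[Br-:4]`: N1-C6 forms and C6-Br4 breaks.

As drawn, the step is a halide displacement at carbon by the ring nitrogen of a pyridine-type heteroarene.

B: What can we read off each side as drawn?

A: The substrate holds two ring nitrogens, and N1 is the one that takes the methyl carbon C6. In the reactants both molecules are neutral; in the products N1 carries a formal positive charge and Br4 is a bromide anion.

B: One saddle point belongs to this step. How high is it? Which kind of energy do we quote, and from which zero do we count?

A: Here, counting starts at the separated molecules, in gas-phase electronic energy, unless noted. Behind both geometries and energies stands OrbMol v2, a neural network potential.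

B: What is the bare figure?

A: The step has a barrier that comes to 29.5 kcal/mol above the separated molecules, in electronic energy. The path was followed from one starting conformer.

B: Electronic energy holds no vibrations. What happens once they enter, and how are the soft ones treated?

A: The treatment of low modes after Grimme places each vibration's entropy between that of a harmonic oscillator and that of a free rotor, the softer the vibration the closer to the rotor, while zero-point energy and enthalpy stay harmonic. Free energy (298 K and 1 atm, low modes after Grimme) instead of electronic energy raises the barrier measured from the separated molecules by 12.6 kcal/mol. In that kind of energy the step has a barrier that comes to 42.1 kcal/mol above the separated molecules, in free energy.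

B: Those two figures share one zero. What other zero do two partners offer?

A: The pair held as one unit offers a second zero. From the two partners' complex the electronic barrier is 6.2 kcal/mol higher than from the separate molecules. The step then has a barrier that comes to 35.7 kcal/mol above the two partners' complex, in electronic energy.

B: And in free energy, from that same zero?

A: The saddle point has a barrier that comes to 37.0 kcal/mol above the complex of the two partners, in free energy. The potential was fitted to ωB97M-V/def2-TZVPD.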